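Bonds that form and break, straight from the drawings: `CC[N:10]=[CH2:5].[H]/N=[CH:3]/[NH2:9]>>[H]/N=[CH:3]/[CH2:5][N:10](CC)[NH2:9]` is the first reaction and `CC(O)N=[C:4]=[O:6].C[CH3:12]>>CC(O)/N=[C:4](\[OH:6])[CH2:12]C` is the second.

Take the first reaction now. C5-C3 forms, N10-N9 forms, N9-C3 breaks, and C5-N10 drops to a single bond. That tally is worth keeping in mind: two bonds form, one breaks, and one double bond ends up single. The imine `CC[N:10]=[CH2:5]` carries an ethyl group on N10, and its double bond runs from N10 to C5, a methylene end. The formamidine `[H]/N=[CH:3]/[NH2:9]` has C3 in the middle: C3 holds a hydrogen, a doubly bonded nitrogen with a hydrogen of its own, and the amino group with N9.

Now follow the amino group. N9 leaves C3 and ends up on N10, while C3 ends up on C5. In `[H]/N=[CH:3]/[CH2:5][N:10](CC)[NH2:9]`, N10 bears the ethyl group, C5 and the amino group. C5 is now a methylene group between C3 and N10, and C3 still has its hydrogen and its double bond to nitrogen. Two things are there at the end that were absent at the start: a nitrogen-nitrogen single bond and a carbon-carbon bond. The carbon with its two nitrogens has gone. Walking round the reacting atoms gives C3, C5, N10, N9 and back to C3, and at the transition state they form a ring of four atoms.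

On to the second reaction, where C12-C4 forms, O6-H12 forms, C12-H12 breaks, and C4-O6 drops to a single bond. The tally is the same one again: two bonds form, one breaks, and one double bond ends up single. The isocyanate `CC(O)N=[C:4]=[O:6]` has C4 in the middle of its group, double-bonded to a nitrogen on one side and to O6 on the other. That nitrogen carries a carbon bearing a methyl group, a hydroxyl group and a hydrogen. The ethane `C[CH3:12]` supplies C12, which carries a methyl group, and H12.

Here the travelling atom is H12, which goes from C12 to O6, while C12 ends up on C4. In `CC(O)/N=[C:4](\[OH:6])[CH2:12]C`, C4 holds an ethyl group through C12, a hydroxyl group made of O6 and the former H12, and its double bond to nitrogen. The carbon with the methyl and hydroxyl groups comes through unchanged. New at the end are a carbon-carbon bond and a second hydroxyl group, and the carbon-oxygen double bond of the isocyanate group has gone. The reacting atoms C4, O6, H12 and C12 also form a ring of four atoms at the transition state.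

Comparing the drawings: each reaction builds a carbon-carbon bond, and in each a double bond from carbon to another element ends up single. The atom that travels is different, an amino nitrogen in one and a hydrogen in the other. The bond that breaks is carbon-nitrogen in the first reaction and carbon-hydrogen in the second. Oxygen appears in the second reaction alone. Hydrogens in the first reaction sit on the ethyl group, the methylene end, the central carbon of the formamidine and its nitrogens, and each stays on its atom. Hydrogens in the second reaction sit on the ethane and on the side chain of the isocyanate, and one of those on the ethane moves.

On the pairing of these two drawings, one or more of the bonds that form or break in the second reaction end at a hydrogen atom, in the first reaction none does; both start from two molecules and end as one; the two are paired because their electronic barriers lie within 5.0 kcal/mol, their heavy atoms within three, they share no molecule and are not of one class.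

The level is ωB97M-V/def2-TZVP on geometries from B3LYP-D3(BJ)/def2-SVP in the gas phase throughout; each barrier is counted from the separated molecules. Temperature 298.15 K; zero-point and thermal terms from a frequency calculation at B3LYP-D3(BJ)/def2-SVP.

From electronic energy to free energy, the first reaction's barrier in kcal/mol reads 81.4 (electronic energy), 82.5 (zero-point energy added), 81.3 (enthalpy), 95.1 (free energy, harmonic, 1 atm), 93.3 (free energy, low modes after Grimme, 1 M). The barrier of the second reaction, kind by kind, in kcal/mol: 77.7 (electronic energy), 75.7 (with zero-point energy), 74.9 (enthalpy), 86.7 (free energy, harmonic, 1 atm), 84.9 (free energy, low modes after Grimme, 1 M).

At 298.15 K a move of the standard state from 1 atm to 1 M takes 1.9 kcal/mol (RT ln 24.46) off both free-energy barriers: two molecules become one saddle point in each reaction. The low modes' treatment after Grimme moves the first reaction's barrier by +0.1 and the second's by +0.1 kcal/mol in the last step, apart from the standard state.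

In electronic energy the first reaction's barrier is the higher by 3.7 kcal/mol, in free energy (low modes after Grimme, 1 M) by 8.4 kcal/mol: the gap has grown by 4.7 kcal/mol. Zero-point energy gives +3.1, the step to enthalpy -0.4, the step to free energy +2.0 and the last step 0.0 kcal/mol to the first reaction's barrier less the second's; a plus raises the first reaction's barrier against the second's. No other step moves the gap as far as zero-point energy does; in 57 of every 100 pairs of this kind (a hydrogen at the changing bonds in one reaction alone; both from two molecules to one) chosen as this one is, computed alike, in which one step leads at all, the same step leads. With zero-point energy the second reaction's barrier changes by -2.0 and the first reaction's by +1.1 kcal/mol: the lower step is the second reaction's.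

In the second reaction C12-H12, the bond that breaks, sits in the ethane, on the carbon labelled C12.

Counted off the drawings, the first reaction has eleven bonds to hydrogen at its start and the second eleven. Above 2,500 cm-1 the first reaction has eleven modes in the two separate molecules and eleven at the saddle point, the second eleven and ten; in both the first count equals the number of bonds to hydrogen atoms; in the second reaction one bond to hydrogen breaks, C12-H12, and one such mode is missing at the saddle point; in the first reaction none breaks and none is missing.

The first reaction's zero-point step has -0.7 from the modes above 2,500 cm-1 and +1.8 kcal/mol from all other modes together, the second's -4.6 and +2.6 kcal/mol: the part of the modes above 2,500 cm-1 is the lower in the second reaction. As in 67 of 100 pairs of this kind, the reaction with a hydrogen among the atoms whose bonds form or break has the lower zero-point step; this share is counted over all pairs of the kind, and asks only which zero-point step is the lower. In the second reaction one stretch of a bond to hydrogen, a mode above 2,500 cm-1, is there in the two separate molecules and not at the saddle point: that of the bond that breaks; its zero-point energy comes off the barrier; all other modes together close again 0.8 kcal/mol of the gap of 3.9 kcal/mol that the modes above 2,500 cm-1 put between the two zero-point steps.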